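`[CH2:1]=[N+:7]=[N-:3].C1CC1[C:5]#[CH:8]>>C1CC1[C:5]1=[CH:8][N:3]=[N:7][CH2:1]1`

`C[CH:1]=[N+:7]=[N-:3].C1CC1[C:5]#[CH:8]>>C[C@H:1]1[N:7]=[N:3][CH:8]=[C:5]1C1CC1`

As drawn, from left to right, either reaction is a 1,3-dipolar cycloaddition of a diazo compound to an alkyne.

Same in the hydrogen member and the methyl member: the alkyne, cyclopropylacetylene, with the cyclopropyl ring on C5 and a hydrogen on C8, and the diazo unit, where C1 is joined to the central N7 and N7 to the terminal N3. The hydrogen member starts from diazomethane, the methyl member from diazoethane. In both, two bonds form: C1-C5 and N3-C8. No bond breaks as drawn. C1-N7 drops to a single bond, and C5-C8 drops to a double bond. The one group changed sits on C1, an atom that gains a bond: the hydrogen member has a second hydrogen there, the methyl member a methyl group. Each product is a five-membered ring of C1, N7, N3, C8 and C5, with a double bond between the two nitrogens and the cyclopropyl ring still on C5. In the methyl member's product, C1 is a stereocentre, drawn as one configuration.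

Either member's barrier starts from the separated molecules; at 1.0 kcal/mol or less a gap counts as too close to call; the kind of energy and the medium stay the same throughout: electronic energy, in the gas phase; the geometries come from B3LYP-D3(BJ)/def2-SVP for both levels.

At B3LYP-D3(BJ)/def2-SVP one finds a barrier of 15.1 kcal/mol for the hydrogen member and of 12.6 kcal/mol for the methyl member; the methyl member's is the lower by 2.5 kcal/mol.

The hydrogen member comes to a barrier of 17.1 kcal/mol at B3LYP-D3(BJ)/def2-TZVP, the methyl member to one of 14.7 kcal/mol; between the two lies a gap of 2.4 kcal/mol, the methyl member being the lower.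

Set against B3LYP-D3(BJ)/def2-SVP, B3LYP-D3(BJ)/def2-TZVP moves the hydrogen member's barrier by +2.0 kcal/mol and the methyl member's by +2.1 kcal/mol; with its sign, as the methyl member's barrier less the hydrogen member's, the gap reads -2.5 kcal/mol and then -2.4 kcal/mol: a move of 0.1 kcal/mol.

With 560 pairs of 484 reactions of this class counted, a single barrier moves by a median of 2.5 kcal/mol, the gap of a pair by a median of 0.4 kcal/mol, signs left aside; eight of ten gaps stay within 1.0 kcal/mol; of the 403 pairs whose gap is called at B3LYP-D3(BJ)/def2-SVP, the order at B3LYP-D3(BJ)/def2-TZVP is the same in 353, the reverse in 1 and too close to call in 49; the class's count takes in this pair too.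

Turning to a further pair of the class, take the gap at B3LYP-D3(BJ)/def2-SVP as the estimate of the gap at B3LYP-D3(BJ)/def2-TZVP, usually to within 1.0 kcal/mol; a barrier by itself moves by 2.5 kcal/mol in the median, at least twice as far as a gap (0.4 kcal/mol); these numbers leave aside how near either level comes to the truth.

For this pair the gap's move is 0.1 kcal/mol: within the 1.0 kcal/mol that covers eight cases of ten; the pair's order holds: the methyl member has the lower barrier at B3LYP-D3(BJ)/def2-SVP and at B3LYP-D3(BJ)/def2-TZVP.

How often such an estimate holds was counted on some computed cases of the class; for further cases it may hold less often.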